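A silyl group and a pyridyl group sit on two neighbouring carbons of a five-membered carbon ring, and these two carbons are the reacting ring atoms. The pyridyl group is attached through the ring carbon next to its nitrogen. The labelled reaction is `c1ccc([C:3]2=[CH:2][CH:9]=[CH:5][C@H:4]2[SiH3:1])nc1>>c1ccc([C@@:3]2([SiH3:1])[CH:4]=[CH:5][CH:9]=[CH:2]2)nc1`. The step drawn here, read from left to right, is a [1,5]-sigmatropic shift of a silyl group around a cyclopentadiene ring.

The five-membered ring of the reactant `[SiH3:1][C@@H:4]1[CH:5]=[CH:9][CH:2]=[C:3]1c1ccccn1` runs C3, C2, C9, C5, C4, and C4 is bonded back to C3. It holds two double bonds, C3-C2 and C9-C5, linked by the single bond C2-C9. C4 is the saturated ring carbon: it bears the silyl group through Si1 and one hydrogen, and its ring neighbours are C3 and C5. C3 is a doubly bonded ring carbon that carries the pyridyl group. C2, C9 and C5 each bear one hydrogen. Si1 bears three hydrogens on both sides of the arrow, and the pyridine ring is drawn the same on both sides, with its nitrogen bonded to no silicon.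

The Si1-C4 bond breaks and the Si1-C3 bond forms, so the silyl group passes from C4 to its ring neighbour C3. C3-C2 drops to a single bond, and so does C9-C5. C4-C5 rises to a double bond, and so does C2-C9. In the product `[SiH3:1][C:3]1(c2ccccn2)[CH:4]=[CH:5][CH:9]=[CH:2]1`, C3 is the saturated ring carbon and bears both the silyl group and the pyridyl group, and C4 keeps its hydrogen as an end of the new diene.

Geometries from B3LYP-D3(BJ)/def2-SVP; on them electronic energies in the gas phase, barriers from the reactant at its lowest located minimum. From B3LYP/def2-SVP to B3LYP-D3(BJ)/def2-SVP this step's barrier goes from 18.9 kcal/mol to 18.1 kcal/mol: by -0.8 kcal/mol. The 212 steps of its class computed alike show -0.4 kcal/mol in the median for that change, eight of ten between -1.1 kcal/mol and +0.4 kcal/mol: this step lies inside that span. A small median move, -0.4 kcal/mol: on a next step of this class computed alike allow for 0.8 kcal/mol around the barrier at B3LYP/def2-SVP with the median added: so near the sum came to the barrier at B3LYP-D3(BJ)/def2-SVP in eight of ten or more of these steps. Tried on this step: 18.5 kcal/mol expected, 18.1 kcal/mol found at B3LYP-D3(BJ)/def2-SVP: off by 0.4 kcal/mol, inside the allowance.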